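`[BH3-:8][NH3+:3].C/[N:1]=[CH:2]/c1ccncc1`

Bonds to be made: H3-N1 and H8-C2. Bonds to be lost: H3-N3 and B8-H8. That is my list, and I start from it.

Now the molecules. One partner is `[BH3-:8][NH3+:3]`. Boron carries a formal negative charge, nitrogen a formal positive one. H8 sits on B8, H3 sits on N3, and B8 and N3 are bonded to one another. The other partner is `C/[N:1]=[CH:2]/c1ccncc1`. N1 bears a methyl group and is doubly bonded to C2. C2 bears one hydrogen and a pyridine ring, attached at the ring carbon opposite the ring nitrogen. That ring has six atoms and it appears unchanged on the product side.

The products are `[BH2:8][NH2:3]` and `C[NH:1][CH2:2]c1ccncc1`. I read off what happened. H3 has left N3 and now sits on N1. H8 has left B8 and now sits on C2. C2-N1 drops to a single bond. The formal charges on boron and nitrogen are gone in the drawn product. Two hydrogens move, each from one molecule to the other, and nothing else in the skeleton is touched.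

What is open? How many stages does the path have? Where on it does the transition state lie? How do the two bonds to H3 stand against each other at that place? How high is the barrier?

I need conventions, and I fix them now. For the bonds, by bond order is meant the Wiberg bond order in the IAO basis. For the energies, barriers are counted from the complex of the two partners; unless something else is named they are given in electronic energy, in the gas phase, at B3LYP-D3(BJ)/def2-SVP.

I take the stage count as the opening question, and the computed profile settles it: the path has a single stage.

Now I walk the path from the reactant end. I look at four distances: H3 to its old nitrogen and to its new one, H8 to boron and to carbon. In the calculation, at 2% of the stretch of the path in which the bonds change the electronic energy at B3LYP-D3(BJ)/def2-SVP in the gas phase is 8.5 kcal/mol above the complex of the two partners, with H3-N1 at 1.70 Å (bond order 0.14), H8-C2 at 2.09 Å (0.05), H3-N3 at 1.05 Å (0.77), B8-H8 at 1.23 Å (0.91).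

That is where the atoms stand there. Next I want the top of the profile. Where is it? On the computed path, the transition state comes at 42% of the stretch of the path in which the bonds change. Measured another way, judged by how far the bond changes have come, the transition state is early.

I go to that place and look at the same four distances again. H3 is the atom I watch most closely, with a nitrogen on either side. H8 gets the same treatment, between boron and carbon. The optimised saddle point belongs to this place: at 42% of the stretch of the path in which the bonds change the electronic energy at B3LYP-D3(BJ)/def2-SVP in the gas phase is 18.5 kcal/mol above the complex of the two partners, with H3-N1 at 1.29 Å (bond order 0.44), H8-C2 at 1.60 Å (0.28), H3-N3 at 1.29 Å (0.46), B8-H8 at 1.34 Å (0.63).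

Now the question about H3 and its two nitrogens. The bond-order analysis says that at the transition state, H3-N3 and H3-N1 are about equally far along.

About H8 I place only the numbers already given. I move on.

The height remains. The path's own top corresponds to a barrier of 18.5 kcal/mol in electronic energy above the complex of the two partners at B3LYP-D3(BJ)/def2-SVP in the gas phase. On the same geometries, a second functional yields a barrier of 22.4 kcal/mol in electronic energy above the complex of the two partners at ωB97M-V/def2-TZVP//B3LYP-D3(BJ)/def2-SVP in the gas phase.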